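What could somebody know who had only the structures in hand? The forecaster was given the drawn reaction and the bonds that change, and no number from the calculation. The reaction as drawn is all there is to go on: `N1(CCN(Cc2c(c(CN3CCN(c4ccc(cc4)Cl)CC3)[c:3]([O:7][C:8](C)([CH:5]=[CH2:6])C)[cH:10][c:2]2F)F)CC1)c1ccc(cc1)Cl>>C1N(c2ccc(Cl)cc2)CCN(C1)CC1=[C:2]([C@H:10]([CH2:6][CH:5]=[C:8](C)C)[C:3](=[O:7])C(=C1F)CN1CCN(c2ccc(cc2)Cl)CC1)F`. The drawing shows a Claisen shift of an allyl aryl ether.

In the reactant, O7 links the ring carbon C3 to C8, and C8 bears two methyl groups and the vinyl unit of C5 and C6. The ring carbon C10 carries a hydrogen and lies between C3 and C2, and C2 bears a fluorine. The drawn product shows which bonds must change: C6-C10 forms and C8-O7 breaks. O7-C3 rises to a double bond, C5-C8 becomes double, and C6-C5 drops to a single bond. The drawing leaves two things open: the height of the barrier and the lengths of the two changing bonds at the saddle point.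

The forecaster reasoned that the cost lay in the ring giving up its aromatic character while the new bond was only partly made. It reasoned that the two methyl groups on C8 weakened the carbon-oxygen bond. The forecaster thought that a tertiary C8 should stabilise partial positive charge there. It expected these effects to bring the barrier below that of the parent reaction. The forecaster judged that C8-O7 should stretch beyond its normal length because that bond was weak. It expected C6-C10 to remain long at the transition state.

Which energy is meant, and what stands behind it? Energies are gas-phase electronic energy, counted from the minimum at the start of the path. A neural network potential named OrbMol v2 gave both geometries and energies.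

How high does the barrier lie? This step carries a 31.9 kcal/mol barrier, and the blind forecast of 30.0 kcal/mol for the barrier lay 1.9 kcal/mol too low. And where does the product lie beside the reactant? The calculation finds a reaction energy of 6.0 kcal/mol, from start to end of the path. The barrier comes from a single initial conformer.

Now the bonds. GFN2-xTB gave the Wiberg bond orders. How far has each one changed? Inside the ring the computed saddle point shows a bond order of 1.19 for C3-C10 in the transition state and a bond order of 1.27 for C10-C2. Beside the ring stand a bond order of 1.47 for O7-C3, a bond order of 1.39 for C5-C8 and a bond order of 1.51 for C6-C5.

What of the bond that breaks? The calculation gives a bond order of 0.24 for C8-O7. The optimised structures give C8-O7 at 1.46 Å at the start of the path. Next comes a C8-O7 distance of 2.17 Å at the transition state, and the forecast of 2.25 Å for C8-O7 came out 0.08 Å too long.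

And the bond that forms? Here the computed structure has a bond order of 0.30 for C6-C10. The new bond appears with C6-C10 of length 1.57 Å at the path's product end. Beside that stands a C6-C10 distance of 2.22 Å at the saddle point, and the forecast of 2.45 Å for C6-C10 was 0.23 Å too long. The potential approximates ωB97M-V in def2-TZVPD. The energy of the saddle point was lowered by three tenths of a kcal/mol, to agree with DFT on steps of this kind.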